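`CC(=O)OC[N+:3]([CH-:1][CH:5]=[CH2:6])=[CH2:2]`

Let us begin at the board with what is drawn. N3 carries a formal positive charge and has three carbon neighbours. C2 is a methylene end, joined to N3 by a double bond. C1 carries the formal negative charge and a single hydrogen. The third neighbour is a methylene carbon that holds the acetate oxygen, so the ester group stands on the nitrogen as a side chain. C1 is also joined to the vinyl group, made up of C5 and its terminal methylene C6. So C2 and C6 are the two ends of a chain of five atoms, running C2, N3, C1, C5, C6. We write the step out in full: `CC(=O)OC[N+:3]([CH-:1][CH:5]=[CH2:6])=[CH2:2]>>CC(=O)OC[N:3]1[CH:1]=[CH:5][CH2:6][CH2:2]1`. As drawn, from left to right, this step is a 1,5-electrocyclisation of a C-vinyl azomethine ylide.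

C2-C6 forms. C1-C5 rises to a double bond. C5-C6 drops to a single bond, and N3-C2 drops to a single bond. The product as drawn holds a five-membered ring with one nitrogen, and the acetate side chain comes through unchanged. The charges of the drawing are gone.

How high is the saddle point between these two structures? Does that height stay put when we change what we mean by energy? And where does the path end, relative to its start?

Before we quote anything, we fix the convention: barriers are counted from the reactant at its lowest located minimum; unless something else is named they are given in electronic energy, in the gas phase, at ωB97M-V/def2-TZVP//B3LYP-D3(BJ)/def2-SVP. For this step the calculation gives a barrier of 8.1 kcal/mol in electronic energy above the reactant at its lowest located minimum at ωB97M-V/def2-TZVP//B3LYP-D3(BJ)/def2-SVP in the gas phase.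

Now we go through the other kinds of energy, one at a time. Zero-point energy is the vibrational energy that a molecule keeps even at absolute zero. With that term in place we have a barrier of 8.0 kcal/mol in electronic energy with zero-point energy above the reactant at its lowest located minimum at ωB97M-V/def2-TZVP//B3LYP-D3(BJ)/def2-SVP in the gas phase. Enthalpy comes next, and it brings a barrier of 7.3 kcal/mol in enthalpy above the reactant at its lowest located minimum at ωB97M-V/def2-TZVP//B3LYP-D3(BJ)/def2-SVP in the gas phase. Turning to free energy, we arrive at a barrier of 8.7 kcal/mol in free energy (harmonic, 1 atm) above the reactant at its lowest located minimum at ωB97M-V/def2-TZVP//B3LYP-D3(BJ)/def2-SVP in the gas phase. The treatment of the low modes is the next choice on the board, and it gives a barrier of 8.6 kcal/mol in free energy (low modes after Grimme, 1 atm) above the reactant at its lowest located minimum at ωB97M-V/def2-TZVP//B3LYP-D3(BJ)/def2-SVP in the gas phase. Then we take up the standard state, starting with the harmonic treatment, which gives a barrier of 8.7 kcal/mol in free energy (harmonic, 1 M) above the reactant at its lowest located minimum at ωB97M-V/def2-TZVP//B3LYP-D3(BJ)/def2-SVP in the gas phase. Both choices at once give a barrier of 8.6 kcal/mol in free energy (low modes after Grimme, 1 M) above the reactant at its lowest located minimum at ωB97M-V/def2-TZVP//B3LYP-D3(BJ)/def2-SVP in the gas phase.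

That leaves the far end of the path. The path carries a reaction energy of -42.4 kcal/mol in electronic energy between the minima at the two ends of the path at B3LYP-D3(BJ)/def2-SVP in the gas phase. The step ends with a reaction energy of -49.6 kcal/mol in electronic energy between the minima at the two ends of the path at ωB97M-V/def2-TZVP//B3LYP-D3(BJ)/def2-SVP in the gas phase.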